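Two bonds have to be made and two have to be broken in `C[CH:9]=[CH2:4].C=[C:2](C)[CH:3](N)[OH:7]>>N[CH:3]=[O:7].C=[C:2](C)[CH:9](C)[CH3:4]`: H7-C4 and C2-C9 form, O7-H7 and C3-C2 break. Alongside them, C3-O7 rises to a double bond and C9-C4 drops to a single bond.

Take the partners in turn. In `[CH2:4]=[CH:9]C`, C9 carries the methyl group and C4 is the methylene end of the double bond. In `C=[C:2](C)[CH:3](N)[OH:7]`, C3 holds the amino group, the hydroxyl group made of O7 and H7, and C2; C2 is an alkene carbon with a methyl group and a methylene of its own. Take C3 off C2 and H7 off O7, and what remains of that carbon is `N[CH:3]=[O:7]`, with its amino group still on C3. H7 ends up on C4 and C2 ends up on C9, which makes `C=[C:2](C)[CH:9](C)[CH3:4]`. The methylene double bond at C2 is drawn on both sides of the arrow, so the new carbon-carbon bond is made at the same carbon that gives up C3. Six atoms make up the ring of the transition state: H7, O7, C3, C2, C9 and C4.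

A word on the terms: the level is B3LYP-D3(BJ)/def2-SVP in the gas phase and the energies are given in electronic energy, unless something else is named; a barrier is counted from the complex of the two partners. Likewise, the bond orders are of Wiberg's kind, in the IAO basis.

How many stages does the path have? The path has a single stage. Where does the transition state lie? The transition state comes at 40% of the stretch of the path in which the bonds change. Judged by how far the bond changes have come, the transition state is central. The atoms to watch there are H7, between O7 and C4, and C2, between C3 and C9: at 40% of the stretch of the path in which the bonds change the electronic energy at B3LYP-D3(BJ)/def2-SVP in the gas phase is 59.1 kcal/mol above the complex of the two partners, with H7-C4 at 1.18 Å (bond order 0.69), C2-C9 at 2.06 Å (0.43), O7-H7 at 1.52 Å (0.21), C3-C2 at 1.67 Å (0.77). The climb comes out as a barrier in electronic energy above the complex of the two partners at B3LYP-D3(BJ)/def2-SVP in the gas phase that comes to 59.1 kcal/mol. Beside it stands a barrier in electronic energy above the complex of the two partners at ωB97M-V/def2-TZVP//B3LYP-D3(BJ)/def2-SVP in the gas phase that comes to 67.6 kcal/mol.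

Which of the two new bonds has come further at that point? H7-C4 is further along than C2-C9 at the transition state. And where does C3-C2 stand at the transition state? At the transition state, C2-C9 is further along than C3-C2.

Do the bonds change together or one after the other? Along the path O7-H7 and H7-C4 change together. For C3-C2, along the path O7-H7 changes before C3-C2. Along the path C2-C9 changes before C3-C2.

Back to C2, with C9 and C3 on either side: at 97% of the stretch of the path in which the bonds change the electronic energy at B3LYP-D3(BJ)/def2-SVP in the gas phase is 10.9 kcal/mol above the complex of the two partners, with H7-C4 at 1.09 Å (bond order 0.91), C2-C9 at 1.60 Å (0.96), O7-H7 at 1.86 Å (0.04), C3-C2 at 2.20 Å (0.11). The point at 97% of that stretch is not the path's end: its energy stands 39.8 kcal/mol above the minimum at the product end of the path. The calculation closes the step with a reaction energy of -28.9 kcal/mol in electronic energy between the minima at the two ends of the path at B3LYP-D3(BJ)/def2-SVP in the gas phase.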